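Take the step as drawn and look at what sits on its reacting atoms: `CCC[C@:5]1([Se@@:3](C)=[O:4])CCC[CH2:1]1>>CCC[C:5]1=[CH:1]CCC1.C[Se:3][OH:4]`. The step drawn here, read from left to right, is a selenoxide syn elimination.

The reactant is built on a five-membered carbon ring. What does the ring carbon C5 carry? It has its two ring bonds, a propyl chain and Se3, with no hydrogen of its own. And its ring neighbour C1? That carbon is a methylene group, and H1 is one of its two hydrogens. Se3 bears a methyl group and is double-bonded to O4, which makes up the selenoxide group as drawn. The drawing gives Se3 a defined configuration.

Now the right-hand side, which holds two molecules. One is a cyclopentene, with its ring double bond between C1 and C5 and the propyl chain on C5. The other is a small selenium compound: Se3 with a methyl group and a single bond to O4, and O4 now carries the former H1. Which bonds are new? H1-O4 forms, and C1-C5 rises to a double bond. Which bonds are gone? H1-C1 breaks, and C5-Se3 breaks.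

All energies are electronic energies in the gas phase; a reaction energy is the difference between the separate, relaxed molecules of the two sides; both levels are run on one set of geometries, from B3LYP-D3(BJ)/def2-SVP. From M06-2X/def2-TZVP to ωB97M-V/def2-TZVP this step's reaction energy goes from -0.8 kcal/mol to 0.4 kcal/mol: the reaction energy shifts by +1.2 kcal/mol; the two levels give the reaction energy opposite signs. Over 99 counted steps of this class, the shift has a median of +1.0 kcal/mol, eight of ten from +0.6 kcal/mol to +1.4 kcal/mol; this step is among those counted and lies inside that span. As to a further step of the class, the estimate of the reaction energy at ωB97M-V/def2-TZVP is the value at M06-2X/def2-TZVP plus 1.0 kcal/mol, usually to within 0.4 kcal/mol, as far as that span reaches from the median; such a margin covers the move from one level to the other and says nothing of the error left at the second. Applied to this step, the rule turns -0.8 kcal/mol into 0.2 kcal/mol (plus 1.0 kcal/mol), against 0.4 kcal/mol at ωB97M-V/def2-TZVP, 0.2 kcal/mol away, inside the margin.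

How often such an estimate holds was counted on some computed cases of the class; for further cases it may hold less often.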